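The discussion turns on this step. `[Rh+2:3]<-1<-2<-3<-4(<-[cH]5[cH]1[cH-]2[cH]3[cH]45)([O:1]C(C)=[O:5])<-[n:4]1c(cc(NCc2cccnc2)n2ncc(Br)c21)-c1cccc[cH:6]1>>[Rh+2:3]<-1<-2<-3<-4<-5(<-[O:1]=C([OH:5])C)([c:6]6ccccc6-c6cc(NCc7cccnc7)n7ncc(c7[n:4]61)Br)<-[cH]1[cH-]2[cH]5[cH]4[cH]13` By the drawing, Rh3-C6 and H6-O5 form, and C6-H6 breaks. The step is a carbon-hydrogen cleavage at rhodium in which a bound carboxylate takes the hydrogen. At the start Rh3 bears cyclopentadienyl and acetate. Ring nitrogen N4 sits on the metal as well, the acetate holds on through O1 alone, and O5 stands free. The phenyl ring that carries C6 and H6 hangs on the carbon beside N4, and a bromine and a pyridylmethylamino arm decorate the fused rings further out. It is not drawn, but at the start C6 is in contact with Rh3. The complex bears one positive charge, and no counterion was included. Behind energies and geometries stands a neural network potential, OrbMol v2.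

A blind forecast worked from the structures, the kind of step and a remark on the starting form, with no number in view. The forecaster took the contact between C6 and the metal as a sign that much of the cost of opening a site and bringing that carbon to the metal was already paid, and it read the start as a pre-organised minimum with O5 pointing toward H6. The cationic metal and the unsubstituted ring, a weaker donor than a permethylated one, seemed able to acidify the C6-H6 bond, and the free acetate oxygen looked like a good internal base. Against this it set the cost of turning the aryl ring against the fused heterocycle as the metallacycle formed, and it settled on a modest barrier. For the end it weighed the strong metal-aryl bond and the new O5-H6 bond against the weaker neutral carbonyl donor at O1, and it judged the step mildly downhill. At the transition state it pictured a proton about midway between C6 and O5, with the Rh3-C6 bond almost formed.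

The calculation then put numbers on each of these judgements. OrbMol v2 imitates ωB97M-V/def2-TZVPD; a small network trained at that level on similar steps corrected the electronic energies. The electronic energies include no zero-point energy, while a hydrogen moves in this step. Numbers mean gas-phase electronic energy, counted from the first minimum. The calculation returns a barrier of 6.4 kcal/mol. The barrier belongs to one starting conformer. The barrier is counted from the form with a free carboxylate arm, not from the chelate. The guess for the barrier, 9.0 kcal/mol, came out 2.6 kcal/mol too high. The end lies 14.6 kcal/mol below the start. On end minus start the forecaster said -6.0 kcal/mol, which is 8.6 kcal/mol too high. The same transition state sets 21.0 kcal/mol for the reverse step.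

The geometry follows the path atom by atom. Rh3-C6 passes from 2.55 Å in the first minimum to 2.21 Å at the saddle and to 2.02 Å in the second minimum. The guess for Rh3-C6 at the saddle point, 2.20 Å, proved 0.01 Å too short. On the side of the hydrogen, C6-H6 is 1.09 Å in the first minimum and 1.27 Å in the transition state. The guess of 1.36 Å for C6-H6 at the saddle point lay 0.09 Å too long. H6-O5 moves from 1.39 Å at the transition state to 0.98 Å in the second minimum, and at the transition state the angle C6-H6-O5 comes to 166°. O1 stays on Rh3 throughout, and at the end it holds acetic acid there through its carbonyl oxygen. In the first minimum Rh3-O1 is 2.02 Å, at the transition state 2.06 Å, in the second minimum 2.14 Å. Around the metal, at the transition state the angle O1-Rh3-C6 comes to 100°. The chelate ring that N4 and C6 make with Rh3 takes shape along the same path: the angle N4-Rh3-C6 is 77° at the saddle and 79° in the second minimum.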